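The bonds to be made and broken are those of `N#C[C:11]1=[C:4](C#N)[C@@:1]2(c3ccco3)[CH:9]=[CH:2][C@@H:5]1[CH2:10][CH2:3]2>>N#C[c:11]1[c:4](C#N)[c:1](-c2ccco2)[cH:9][cH:2][cH:5]1.[CH2:10]=[CH2:3]`: C1-C3 and C5-C10 break, and no bond forms between atoms that were not already joined. As drawn, from left to right, this step is a retro-Diels-Alder loss of an alkene from a bicyclooctadiene to an arene. The reactant is a bridged bicycle with two bridgehead carbons, C1 and C5, joined by three two-carbon bridges. One bridge runs from C1 through C4 and C11 to C5, with a double bond between C4 and C11. A second runs from C1 through C9 and C2 to C5, with a double bond between C9 and C2. The third runs from C1 through C3 and C10 to C5, and both of its carbons are methylene carbons. Any two of the bridges close a six-membered ring. C1 bears a furyl group, attached through the furan carbon next to the ring oxygen, and C5 bears one hydrogen. C4 and C11 each bear a cyano group, and C9 and C2 each bear one hydrogen. The furan ring and the two cyano groups take part in none of the bond changes. C10-C3 rises to a double bond, and C3 and C10 end up as ethylene. C1-C4, C1-C9, C11-C5 and C5-C2, all single bonds in the reactant, gain double-bond character. C4-C11 and C2-C9, double bonds in the reactant, become bonds of the new ring. That new ring is a benzene ring of C1, C4, C11, C5, C2 and C9, carrying the furyl group on C1, cyano groups on C4 and C11, and hydrogen on C5, C2 and C9. Counted from the reactant at its lowest located minimum: electronic energies, gas phase, geometries from B3LYP-D3(BJ)/def2-SVP throughout. -1.1 kcal/mol: by so much this step's barrier moves from B3LYP/def2-SVP, 27.0 kcal/mol, to B3LYP-D3(BJ)/def2-SVP, 25.9 kcal/mol. Of its class 78 steps are computed alike: for them that move has a median of -1.0 kcal/mol, and eight of ten lie between -1.5 kcal/mol and -0.8 kcal/mol: this step lies inside that span. A next step of this class computed alike: its barrier at B3LYP/def2-SVP plus the class's median, give or take 0.5 kcal/mol, is what to expect at B3LYP-D3(BJ)/def2-SVP: it held in eight of ten or more of these steps. This step's own sum, 26.0 kcal/mol, misses its barrier at B3LYP-D3(BJ)/def2-SVP by 0.1 kcal/mol: within the allowance. On the same geometries the more reliable ωB97M-V/def2-TZVP gives this step a barrier of 34.0 kcal/mol.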